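On first seeing the two structures, the forecaster thought of a ring closure between a four-carbon unit and a substituted double bond. The structures as drawn are `C=CC=C` and `CO/C=C/C#N`, and the labelled reaction is `[CH2:7]=[CH:9][CH:5]=[CH2:1].CO/[CH:6]=[CH:8]/C#N>>CO[C@@H:6]1[CH2:7][CH:9]=[CH:5][CH2:1][C@H:8]1C#N`. For what comes below, partner A is `[CH2:7]=[CH:9][CH:5]=[CH2:1]`, which bears C1, C5, C7 and C9, and partner B is `CO/[CH:6]=[CH:8]/C#N`, which bears C6 and C8. In the product C7-C6 and C1-C8 are new bonds, and the drawn molecule `CO[C@@H:6]1[CH2:7][CH:9]=[CH:5][CH2:1][C@H:8]1C#N` holds a cyclohexene ring. C6 bears the methoxy group and C8 bears the cyano group.

The forecaster reasoned that a methoxy group and a cyano group at opposite ends of one double bond would work against each other. It reasoned that the methoxy group would feed electrons into the very double bond that the cyano group drains, so that the alkene should be a weaker electrophile than one with the cyano group alone. The barrier was therefore expected to lie above that of an alkene with only an acceptor group, yet it was expected to lie below that of an alkene with no such group.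

On the two new bonds, the forecaster argued that the four-carbon unit is symmetric, so that any difference between them should come from the substituted alkene alone. It reasoned that the methoxy group would push electron density toward C8 and would leave C6 as the carbon reached more readily. C7-C6 should then be the shorter of the two at the saddle point, and C1-C8 was expected to be the longer. The forecaster thought that the difference between them would be moderate.

On the look of the saddle point, the forecaster judged that both new bonds would still be long and that the ring would be only partly built. It concluded that the transition state would be central.

Now the calculation, on the endo path, where the reacting atoms form a ring of six atoms at the transition state. The geometry comes before any energy. The optimised saddle point has C7-C6 measuring 2.16 Å at the transition state. For this bond, the forecast of 2.18 Å for C7-C6 was 0.02 Å too long, which counts as a hit. The other new bond appears as C1-C8 measuring 2.25 Å. The forecast of 2.35 Å for C1-C8 was 0.10 Å too long, which counts as a hit. The saddle point is characterised by a single imaginary frequency of 563i cm-1. Within that mode, of the stretching of the two forming bonds in the imaginary mode, C7-C6 makes up 53%.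

The energy is the next question, and its convention has to be fixed: barriers are counted from the separated molecules; unless something else is named they are given in electronic energy, in the gas phase, at ωB97M-V/def2-TZVP//B3LYP-D3(BJ)/def2-SVP. A split of the barrier into its parts is available for the two partners. Bending the molecules into their shapes at the saddle point costs an electronic distortion energy of partner A of 23.1 kcal/mol at B3LYP-D3(BJ)/def2-SVP in the gas phase. The corresponding figure is an electronic distortion energy of partner B of 14.3 kcal/mol at B3LYP-D3(BJ)/def2-SVP in the gas phase. Set against these stands an electronic interaction energy of -16.0 kcal/mol between the two distorted partners at the transition state at B3LYP-D3(BJ)/def2-SVP in the gas phase. The medium was also varied: going from the gas phase to the SMD (solvation model based on density) continuum model of acetonitrile at B3LYP-D3(BJ)/def2-SVP, in electronic energy, moves the barrier, counted from the separated molecules, by 0.2 kcal/mol, which counts as about the same. The height of the saddle point depends on the functional chosen, and one of the alternatives yields a barrier of 21.5 kcal/mol in electronic energy above the separated molecules at B3LYP-D3(BJ)/def2-SVP in the gas phase. At the reference method the computed value is a barrier of 27.3 kcal/mol in electronic energy above the separated molecules at ωB97M-V/def2-TZVP//B3LYP-D3(BJ)/def2-SVP in the gas phase. On the height of this climb, the blind forecast of 21.0 kcal/mol for the barrier in electronic energy above the separated molecules at ωB97M-V/def2-TZVP//B3LYP-D3(BJ)/def2-SVP in the gas phase was 6.3 kcal/mol too low.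

What remains is how far the bonding has come at the saddle point. Here bond orders are Wiberg bond orders in the IAO basis and charges are IAO charges, at B3LYP-D3(BJ)/def2-SVP. By that measure C7-C6 has covered 41% of the way to its product bond order at the transition state, and C1-C8 has covered 37% of the way to its product bond order. Across both, the two forming bonds have made 39% of their change in bond order on average. Regarding the position of the saddle point along the path, the blind forecast that the transition state would be central does not hold: the transition state is early.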